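On seeing `Fc1cccc(/[CH:1]=[S+:7]/[O-:6])c1.FC(F)(F)[C:2]#[CH:3]>>Fc1cccc([C@@H:1]2[S:7][O:6][CH:3]=[C:2]2C(F)(F)F)c1` the forecaster thought of a dipole whose two ends would be C1 and O6.

As drawn, from left to right, this step is a 1,3-dipolar cycloaddition of a sulfine (a thiocarbonyl oxide) to an alkyne.

Partner A is `[O-:6]/[S+:7]=[CH:1]/c1cccc(F)c1`, which bears C1, O6 and S7, and partner B is `[CH:3]#[C:2]C(F)(F)F`, which bears C2 and C3.

Let us read the drawing slowly, the way we would at the board. C1 carries a hydrogen and the fluorinated aryl ring, and it is joined to S7, which carries O6. On the right we find a five-membered ring made of C1, S7, O6, C3 and C2. C1-C2 and O6-C3 are the new bonds. C1-S7 drops to a single bond. C2-C3, a triple bond on the left, is a double bond on the right, with the trifluoromethyl group on C2 and a hydrogen on C3.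

Now we follow the forecaster toward a barrier. The forecaster reasoned that the trifluoromethyl group would pull electron density from the alkyne and lower its acceptor orbital. It reasoned that this would bring the barrier down. It thought the sulfine would be a somewhat reluctant dipole, since its carbon-sulfur double bond would be stabilized and the aryl ring would delocalize the carbon end. The forecaster expected the fluorophenyl group to dampen the nucleophilic character of C1 slightly. It inferred a figure for the barrier from these effects.

Then come the two new bonds. The forecaster reasoned that the carbon end would be the better donor and that C1-C2 would have the larger overlap. It expected C1-C2 to be the more advanced bond, despite the groups on either side of it. O6-C3 should trail, since oxygen would be the more electronegative and less polarizable end. The forecaster guessed a length for each of the two. The forecaster pictured both new bonds still unfinished, with the alkyne already bent and C1 already pyramidal. It concluded that the transition state would be central.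

We go to the calculation, and we begin with the saddle point itself, which has a single imaginary frequency of 412i cm-1. As for the shape of the route, the path has a single stage.

Before any energy goes on the board, we settle what it means: unless something else is named, an energy here is a free energy (low modes after Grimme, 1 M) at PBE0-D3(BJ)/def2-TZVP on geometries from B3LYP-D3(BJ)/def2-SVP in the gas phase, and a barrier is counted from the complex of the two partners.

We begin with the two partners in their transition-state shapes. The electronic distortion energy of partner B at B3LYP-D3(BJ)/def2-SVP in the gas phase, 10.2 kcal/mol, is larger than that of partner A, 8.8 kcal/mol.

Next we turn to free energy and run through the levels. Keeping the structures of the saddle point and of the minima on both sides as B3LYP-D3(BJ)/def2-SVP gave them, the barrier in free energy (low modes after Grimme, 1 M) above the complex of the two partners in the gas phase is 15.7 kcal/mol at B3LYP-D3(BJ)/def2-SVP, 20.7 kcal/mol at B3LYP-D3(BJ)/def2-TZVP, 14.3 kcal/mol at PBE0-D3(BJ)/def2-SVP, 24.3 kcal/mol at ωB97X-D/def2-TZVP and 19.2 kcal/mol at PBE0-D3(BJ)/def2-TZVP. The blind forecast of 23.0 kcal/mol for the barrier in free energy (low modes after Grimme, 1 M) above the complex of the two partners at PBE0-D3(BJ)/def2-TZVP//B3LYP-D3(BJ)/def2-SVP in the gas phase was 3.8 kcal/mol too high.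

What lies on the far side of the saddle point? Between the two ends of the path we write down a -49.5 kcal/mol reaction energy in free energy (low modes after Grimme, 1 M) between the minima at the two ends of the path at PBE0-D3(BJ)/def2-TZVP//B3LYP-D3(BJ)/def2-SVP in the gas phase.

Back to the saddle point, one new bond at a time. The carbon-carbon contact comes first on our board, with C1-C2 measuring 2.34 Å at the transition state. The forecast of 2.25 Å for C1-C2 was 0.09 Å too short, which counts as a hit.

The carbon-oxygen contact goes beside it, with O6-C3 measuring 2.02 Å. The forecast of 2.40 Å for O6-C3 was 0.38 Å too long.

For scale we add the finished ring, with C1-C2 measuring 1.52 Å at the product end of the path and O6-C3 measuring 1.34 Å.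

How far have the bonds come? Lengths alone leave that open, and we need one more convention: charges are IAO charges and bond orders are Wiberg bond orders in the IAO basis, at B3LYP-D3(BJ)/def2-SVP. On the board go C1-C2 with a bond order of 0.27 at the transition state and O6-C3 with a bond order of 0.35. Among the bonds already present in the partners we note C1-S7 with a bond order of 1.33, C2-C3 with a bond order of 2.47 and O6-S7 with a bond order of 1.14.

Now we set each new bond against its whole change. C1-C2 has made 27% of its change in bond order. O6-C3 has made 30% of its change in bond order. O6-C3 and C1-C2 are about equally far along at the transition state. The forecaster's guess that C1-C2 would be more advanced than O6-C3 is not borne out. The motion across the saddle point adds one more view of the pair: C1-C2 makes up 41% of the stretching of the two forming bonds in the imaginary mode, and O6-C3 makes up 59% of the stretching of the two forming bonds in the imaginary mode.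

On average the two forming bonds stand at 28% of their change in bond order at the transition state. The blind forecast that the transition state would be central does not hold: the saddle point is early.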